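How high is the barrier for this hydrogen move, and what does its transition state look like?

Let us begin with what the forecaster could see, and what it could not. It had the drawn structures and the list of bonds that change. It had no number from the calculation, neither an energy nor a distance. Here is the reaction as drawn: `C=C(Cc1ccccc1)/[CH:8]=[CH:6]\[CH:4]=[CH:1]/[CH3:7]>>C=C(Cc1ccccc1)[CH2:8]/[CH:6]=[CH:4]\[CH:1]=[CH2:7]`.

Read the labels along the chain with me. On the left, C7 is a methyl carbon that carries H7 and is bonded to C1, and the chain runs on through C4 and C6 to C8. The drawn double bonds on that side are C1-C4 and C6-C8. C8 is also bonded to a further carbon, which bears a terminal methylene and a benzyl group. On the right, the former H7 is bonded to C8, and the drawn double bonds are C4-C6 and C1-C7. H7-C7 breaks and H7-C8 forms. C7-C1 and C4-C6 each rise to a double bond, and C1-C4 and C6-C8 each drop to a single bond.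

The step drawn here, read from left to right, is a [1,5]-sigmatropic hydrogen shift.

What could somebody reason from that alone? The forecaster pictured H7 passing from one end of the five-carbon chain to the other. It reasoned that the Z geometry of the internal double bond brought the two end carbons close. The forecaster expected that closeness to take nothing significant off the barrier. The forecaster reasoned that C8 began in a conjugated chain and ended as a saturated carbon. It reasoned that the lost conjugation would make the step somewhat uphill and add a little to the barrier. With these points in hand, the forecaster guessed a value for the barrier.

Then came the geometry. The forecaster pictured H7 shared between the two end carbons, roughly midway. It expected the breaking bond H7-C7 to be slightly longer than the forming bond H7-C8. The forecaster concluded that the transition state should be central.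

Now let us turn to the calculation, starting with one convention. The level is PBE0-D3(BJ)/def2-TZVP//B3LYP-D3(BJ)/def2-SVP in the gas phase and the energies are given in enthalpy, unless something else is named; a barrier is counted from the minimum at the reactant end of the path. For the step as a whole, the calculation has a reaction energy in enthalpy between the minima at the two ends of the path at PBE0-D3(BJ)/def2-TZVP//B3LYP-D3(BJ)/def2-SVP in the gas phase that comes to 2.4 kcal/mol. The climb to the saddle point comes out as a barrier of 29.2 kcal/mol in enthalpy above the minimum at the reactant end of the path at PBE0-D3(BJ)/def2-TZVP//B3LYP-D3(BJ)/def2-SVP in the gas phase. The blind forecast of 35.0 kcal/mol for the barrier in enthalpy above the minimum at the reactant end of the path at PBE0-D3(BJ)/def2-TZVP//B3LYP-D3(BJ)/def2-SVP in the gas phase came out 5.8 kcal/mol too high.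

Next, follow the moving hydrogen, taking the bond that is lost to begin with. The optimised structure has an H7-C7 distance of 1.10 Å at the reactant end of the path and an H7-C7 distance of 1.43 Å at the transition state. The forecast of 1.43 Å for H7-C7 came out exactly right, which counts as a hit.

On the receiving side, the saddle point shows an H7-C8 distance of 1.47 Å. The forecast of 1.40 Å for H7-C8 came out 0.07 Å too short, which counts as a hit. Set side by side, H7-C8 at the transition state, 1.47 Å, is longer than H7-C7, 1.43 Å. The path ends with an H7-C8 distance of 1.10 Å at the product end of the path.

Distances are one measure, and the next question needs two further terms. By bond order is meant the Wiberg bond order in the IAO basis, by charge the IAO charge, at B3LYP-D3(BJ)/def2-SVP. How far has each bond travelled at the saddle point? The two bonds to the hydrogen show a bond order of 0.46 for H7-C7 at the transition state and a bond order of 0.44 for H7-C8. The carbon chain shows a bond order of 1.43 for C7-C1 and a bond order of 1.53 for C4-C6. Its other two bonds come in with a bond order of 1.39 for C1-C4 and a bond order of 1.30 for C6-C8.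

Charges give a second view of the same atoms, each one taken beside its starting value. The calculation has H7 with a charge of 0.14 e at the reactant end of the path and H7 with a charge of 0.14 e at the transition state. The carbon that gives up the hydrogen has C7 with a charge of -0.38 e at the reactant end of the path and C7 with a charge of -0.34 e at the transition state. The carbon that receives it has C8 with a charge of -0.15 e at the reactant end of the path and C8 with a charge of -0.21 e at the transition state.

Back to the bonds, and to the whole course of the step. Along the path the bonds change in one stage. Along the path H7-C7 and H7-C8 change together. H7-C7 has made 52% of its change in bond order at the transition state, and H7-C8 has made 47% of its change in bond order. The two forming and breaking bonds have made 49% of their change in bond order on average. The calculation assigns a synchronicity of 0.95 at the transition state.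

That leaves the look of the transition state. The blind forecast that the transition state would be central holds: this is a central transition state.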